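Student: What happens, bond by bond, in `O=CC1(C=O)CC[C:9](=[O+:7][O-:1])CC1>>O=CC1(C=O)CC[C:9]2(CC1)[O:7][O:1]2`?

Tutor: Start with the bonds. C9-O1 is the new bond, and C9-O7 drops to a single bond. The oxygen-oxygen bond is drawn single on both sides. On the left, O7 carries the positive formal charge and O1 the negative one, and C9 is doubly bonded to O7. C9 also holds two ring methylene groups, and the ring carbon across from it bears two aldehyde groups. The product has a three-membered ring joined through one shared carbon to the six-membered ring. The step drawn here, read from left to right, is a closure of a carbonyl oxide to a dioxirane.

Now the open questions. How close has O1 come to C9 at the saddle point, how much of the new bond exists there, and what happens to the charges on these two atoms?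

The optimised saddle point has C9-O1 at 2.04 Å at the transition state, and the finished ring has C9-O1 at 1.39 Å at the product end of the path. The bond orders are of Wiberg's kind, in the IAO basis and the charges are IAO charges, at B3LYP-D3(BJ)/def2-SVP. How far has each bond travelled? C9-O1 has made 5% of its change in bond order at the transition state. The saddle point also shows a C9-O1 bond order of 0.33 and a C9-O7 bond order of 1.37. Where does that place it between the two ends? The saddle point is early, and the path runs in one stage.

Now the charges on the two joining atoms. The reactant has 0.30 e on C9 at the reactant end of the path and -0.46 e on O1. The saddle point has 0.43 e on C9 at the transition state and -0.45 e on O1.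

How high is the climb? Unless something else is named, an energy here is a free energy (harmonic, 1 M) at B3LYP-D3(BJ)/def2-TZVP on geometries from B3LYP-D3(BJ)/def2-SVP in the gas phase and a barrier is counted from the minimum at the reactant end of the path. The closure costs a 21.1 kcal/mol barrier above the minimum at the reactant end of the path, in free energy (harmonic, 1 M) at B3LYP-D3(BJ)/def2-TZVP//B3LYP-D3(BJ)/def2-SVP in the gas phase. And where does the step end? It ends at a reaction energy of -15.3 kcal/mol between the minima at the two ends of the path, in free energy (harmonic, 1 M) at B3LYP-D3(BJ)/def2-TZVP//B3LYP-D3(BJ)/def2-SVP in the gas phase.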